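`C[N-:4][N+:9]#[C:6]C(F)(F)F.CO[C:3]#[CH:5]`

Notes on one swap, for later. Reading the drawing: C6 carries the trifluoromethyl group, N4 a methyl group and C3 a methoxy group, while C5 has a hydrogen, and N9 sits between N4 and C6. As a reaction: `C[N-:4][N+:9]#[C:6]C(F)(F)F.CO[C:3]#[CH:5]>>CO[c:3]1[c:6](C(F)(F)F)[n:9][n:4](C)[cH:5]1`. The second member differs at C6 alone, which carries a 4-fluorophenyl group: `C[N-:4][N+:9]#[C:6]c1ccc(F)cc1.CO[C:3]#[CH:5]>>CO[c:3]1[c:6](-c2ccc(F)cc2)[n:9][n:4](C)[cH:5]1`. The methoxy alkyne `[CH:5]#[C:3]OC` is common to both. Two bonds form, C6-C3 and N4-C5. The product ring, in `CO[c:3]1[cH:5][n:4](C)[n:9][c:6]1C(F)(F)F`, has five atoms. The swap sits directly on C6, an atom that gains a bond.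

What might the swap do, going by the structures alone? The forecaster reasoned that the methoxy group would feed the triple bond and make the alkyne the nucleophilic side. The forecaster expected the trifluoromethyl group to draw electrons out of the dipole and sharpen the electrophilic character at C6. It reasoned that this group would offer the dipole no conjugation and would leave a high-energy species. The forecaster argued that the 4-fluorophenyl group would stabilize its dipole by conjugation. The forecaster thought part of that stabilization would have to be given up at the transition state. The forecaster concluded that the trifluoromethyl member would have the lower barrier, and it guessed a size for the gap.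

Unless something else is named, an energy here is an electronic energy at ωB97M-V/def2-TZVP on geometries from B3LYP-D3(BJ)/def2-SVP in the gas phase, and a barrier is counted from the separated molecules. On the order of the two barriers, the blind forecast that the trifluoromethyl member would have the lower barrier does not hold: the barrier in electronic energy above the separated molecules at ωB97M-V/def2-TZVP//B3LYP-D3(BJ)/def2-SVP in the gas phase for the 4-fluorophenyl member, 6.7 kcal/mol, is lower than that for the trifluoromethyl member, 8.9 kcal/mol. The blind forecast of 4.0 kcal/mol for the gap by which the trifluoromethyl member would lie below the other, both barriers taken in electronic energy above the separated molecules at ωB97M-V/def2-TZVP//B3LYP-D3(BJ)/def2-SVP in the gas phase, came out 6.2 kcal/mol too large. From one member to the other, the barrier in electronic energy above the separated molecules at ωB97M-V/def2-TZVP//B3LYP-D3(BJ)/def2-SVP in the gas phase of the 4-fluorophenyl member lies 2.2 kcal/mol below that of the trifluoromethyl member.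

Now the two transition states, one new bond at a time. By bond order is meant the Wiberg bond order in the IAO basis, at B3LYP-D3(BJ)/def2-SVP. The group stands on C6. The next bond to ask about is C6-C3. C6-C3 at the transition state of the 4-fluorophenyl member, 2.35 Å, is longer than that bond at the transition state of the trifluoromethyl member, 2.28 Å. Then N4-C5, at the other end of the chain through N9. N4-C5 at the transition state of the trifluoromethyl member, 2.56 Å, is longer than that bond at the transition state of the 4-fluorophenyl member, 2.49 Å.

How evenly do the two new bonds grow in each member? At the transition state of the trifluoromethyl member, C6-C3 and N4-C5 are about equally far along, and C6-C3 and N4-C5 are about equally far along at the transition state of the 4-fluorophenyl member. Across the pair, the two members are about the same in the share of its change in bond order that C6-C3 has made and the share of its change in bond order that N4-C5 has made, all at the transition state. On the position along the path, the transition state is early in both members.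

At the product end of the step, the reaction energy in electronic energy between the separate, relaxed molecules of the two sides at ωB97M-V/def2-TZVP//B3LYP-D3(BJ)/def2-SVP in the gas phase for the trifluoromethyl member, -120.8 kcal/mol, is lower than that for the 4-fluorophenyl member, -118.0 kcal/mol. Back to the barriers: the barrier in electronic energy above the separated molecules at B3LYP-D3(BJ)/def2-SVP in the gas phase for the trifluoromethyl member, 4.9 kcal/mol, is higher than that for the 4-fluorophenyl member, 3.1 kcal/mol.

And the barrier and the N4-C5 distance at the transition state?

In this pair the lower barrier in electronic energy above the separated molecules at ωB97M-V/def2-TZVP//B3LYP-D3(BJ)/def2-SVP in the gas phase goes with the shorter N4-C5 distance at the transition state.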